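`C[C:7](O)([N:9]=[O:4])[C:6](=O)O`

Look with me at a ring of three atoms: C7, C6 and N9. All of the bond making and breaking in this case takes place inside that triangle, and it is the shape the reacting atoms take at the transition state. Here is the whole reaction with its labels: `C[C:7](O)([N:9]=[O:4])[C:6](=O)O>>C/[C:7](O)=[N+:9](/[O-:4])[C:6](=O)O`.

Read the reactant, `C[C:7](O)([N:9]=[O:4])[C:6](=O)O`. C7 is a carbon with four different neighbours: a methyl group, a hydroxyl group, the nitroso nitrogen N9 and the carboxyl carbon C6. N9 in turn is doubly bonded to O4. Now read the product, `C/[C:7](O)=[N+:9](/[O-:4])[C:6](=O)O`. Where has the carboxyl group gone? It sits on N9. So the C7-C6 bond breaks, and the C6-N9 bond forms. The carboxyl carbon moves from one atom to the atom next door, and that is the reason the ring has three members and no others.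

What happens to the rest of the drawing? C7-N9 rises to a double bond. N9-O4 drops to a single bond. In the product N9 carries a formal positive charge and O4 a formal negative one, and the molecule stays neutral overall.

That leaves you with questions that the drawings do not answer. How high is the climb? Where along the path does the transition state lie? And where do C6-N9 and C7-C6 stand at each end of the stretch in which they change?

To follow a bond along the path you need a measure for it, and here bond orders are Wiberg bond orders in the IAO basis. You also need a convention for the energies: the level is B3LYP-D3(BJ)/def2-SVP in the gas phase and the energies are given in electronic energy, unless something else is named; a barrier is counted from the minimum at the reactant end of the path.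

Start at the reactant end of the stretch and keep your eye on C6, which is still attached to C7 while N9 lies across the triangle from it. The calculation finds that 2% into the stretch of the path in which the bonds change, the electronic energy at B3LYP-D3(BJ)/def2-SVP in the gas phase stands at 19.5 kcal/mol above the minimum at the reactant end of the path; C6-N9 is 2.17 Å long (bond order 0.05), C7-C6 is 1.65 Å long (0.80).

Now, where is the top? According to the calculation, the transition state lies at 42% of the stretch of the path in which the bonds change. How does that place look when you judge it by the bonds themselves? Judged by how far the bond changes have come, the transition state is central.

You can also ask of each of the two bonds, on its own, where it passes its midpoint. For the bond that is being made, the calculation gives that C6-N9 is half changed at 43% of the stretch of the path in which the bonds change. For the bond that is being given up, C7-C6 is half changed at 35% of that stretch.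

Is there any stop on the way, a place where the carboxyl group rests between its two partners? The calculation says that the path runs in one stage.

How high is the top, then? Along this path the calculation gives a barrier of 39.5 kcal/mol in electronic energy above the minimum at the reactant end of the path at B3LYP-D3(BJ)/def2-SVP in the gas phase. With the energy taken again on the same geometries by a second method, the calculation gives a barrier of 43.2 kcal/mol in electronic energy above the minimum at the reactant end of the path at ωB97M-V/def2-TZVP//B3LYP-D3(BJ)/def2-SVP in the gas phase.

Finally, walk on to the product end of the stretch and look once again at C6 and its two partners in the triangle, where the calculation finds that 99% into the stretch of the path in which the bonds change, the electronic energy at B3LYP-D3(BJ)/def2-SVP in the gas phase stands at 20.9 kcal/mol above the minimum at the reactant end of the path; C6-N9 is 1.47 Å long (bond order 0.87), C7-C6 is 2.23 Å long (0.06).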